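`COC(=O)[c:1]1nc[cH:3][n:9][n:7]1.FC(F)(F)[C:5]#[CH:4]`

As drawn, the methyl ester group sits on C1 of the six-membered triazine ring in `COC(=O)[c:1]1nc[cH:3][n:9][n:7]1`, and C3 of that ring carries a hydrogen, while N7 and N9 carry no group at all. In the alkyne `FC(F)(F)[C:5]#[CH:4]`, the trifluoromethyl group sits on C5 and a hydrogen on C4. The reaction as drawn is `COC(=O)[c:1]1nc[cH:3][n:9][n:7]1.FC(F)(F)[C:5]#[CH:4]>>COC(=O)[c:1]1nc[cH:3][c:5](C(F)(F)F)[cH:4]1.[N:9]#[N:7]`. The step drawn here, read from left to right, is a Diels-Alder reaction of a triazine or pyridazine with an alkyne in which dinitrogen leaves in the same kinetic step. From the saddle point the path followed at this level leads down to the aromatic ring and dinitrogen and passes the bicyclic adduct's geometry without stopping at a minimum. The reactant side holds two molecules: the triazine, a methyl ester whose ring has three nitrogen atoms and three carbon atoms, and the alkyne, a chain of three carbon atoms with three fluorine atoms on its saturated end. The product side also holds two molecules: `COC(=O)[c:1]1[cH:4][c:5](C(F)(F)F)[cH:3]cn1`, a methyl ester of a pyridine with a trifluoromethyl group on the ring, and `[N:9]#[N:7]`, dinitrogen. Two carbon-carbon bonds are new on the product side. C1-C4 forms between the ring carbon with the ester group and the alkyne carbon with the hydrogen. C3-C5 forms between the ring carbon with the hydrogen and the alkyne carbon with the trifluoromethyl group. Two bonds of the triazine ring are gone: C1-N7 breaks and N9-C3 breaks. In the new six-membered ring, C4 and C5 stand where N7 and N9 stood in the triazine. N7-N9 is a ring bond in the triazine and the triple bond of dinitrogen on the product side. C4-C5 is a triple bond in the alkyne and a ring bond in the pyridine. The level is B3LYP-D3(BJ)/def2-SVP in the gas phase, for geometries and harmonic frequencies too; both reaction energies are differences between the separate, relaxed molecules of the two sides, product side less reactant side; the class is one in which two molecules become two others. The correction of this step is +1.0 kcal/mol: its reaction energy is -110.6 kcal/mol in electronic energy and -109.6 kcal/mol with zero-point energy. The correction is a change in zero-point energy, the energy that every vibration keeps even at absolute zero: the product side's less the reactant side's. Class aside, over 2,071 computed steps in which two molecules become two others, none larger than 23 non-hydrogen atoms, around a median of +1.2 kcal/mol, four in five of the corrections lie from -0.2 kcal/mol to +1.8 kcal/mol; without a class to go by, the estimate is the electronic reaction energy plus 1.2 kcal/mol, give or take 1.4 kcal/mol. A step run backwards has the opposite correction, though, so that estimate holds only for steps like those counted. Set apart as this class, 156 counted steps show a median correction of +1.0 kcal/mol, with +0.6 kcal/mol to +1.4 kcal/mol for four in five; this step's own correction lies inside that range. The class's rule gives a further step's reaction energy with zero-point energy as its electronic reaction energy plus 1.0 kcal/mol, give or take 0.4 kcal/mol, as far as that range reaches from the median; what the margin covers is the correction's spread, not the error of a reaction energy. On this step, by the count of molecules alone, -110.6 kcal/mol plus 1.2 kcal/mol gives -109.4 kcal/mol, 0.2 kcal/mol from the computed -109.6 kcal/mol: inside the count's margin of 1.4 kcal/mol. The class's rule on this step: -110.6 kcal/mol plus 1.0 kcal/mol gives -109.6 kcal/mol, which is the computed value to the tenth; here the class's rule comes nearer.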